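`[CH:6]#[N+:7][S-:3].C[C:2](c1ncco1)=[O:8]>>C[C@:2]1(c2ncco2)[S:3][N:7]=[CH:6][O:8]1`

`FC(F)[C:6]#[N+:7][S-:3].C[C:2](c1ncco1)=[O:8]>>C[C@@:2]1(c2ncco2)[S:3][N:7]=[C:6](C(F)F)[O:8]1`

The pair shown is made of two reactions of a single class: from left to right as drawn, a 1,3-dipolar cycloaddition of a nitrile sulfide to a carbonyl group each time.

Both reactions have the same carbonyl partner on the left-hand side: a methyl ketone whose carbonyl carbon, C2, carries an oxazole ring and whose carbonyl oxygen is O8. The other molecule on that side is, in each case, a nitrile sulfide, an open chain of the three atoms C6, N7 and S3, drawn with a positive charge on N7 and a negative charge on S3. The right-hand side of each reaction is one neutral molecule that holds a new five-membered ring. Two bonds are present there that the left-hand side does not have: C6-O8 forms and S3-C2 forms. The ring runs from C2 through S3, N7, C6 and O8 back to C2. C6-N7, a triple bond on the left-hand side, is a double bond on the right-hand side, and O8-C2 drops to a single bond. The one group that is changed sits on C6: the hydrogen member has a hydrogen atom there, the difluoromethyl member a difluoromethyl group. On the left-hand side this group is bonded directly to C6, the end of the open chain; on the right-hand side it is bonded directly to the same atom, now the ring atom between N7 and O8.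

Neither the kind of energy nor the medium changes: each number is an electronic reaction energy in the gas phase; which member has the lower, that is the more negative, reaction energy is said only for differences above 1.0 kcal/mol; structures are not part of the comparison: reactants and products are those optimised at B3LYP-D3(BJ)/def2-SVP for both levels; either member's reaction energy is a difference between the separate, relaxed molecules of the two sides: right-hand side less left-hand side. The hydrogen member has a reaction energy of -31.6 kcal/mol at B3LYP-D3(BJ)/def2-SVP, the difluoromethyl member one of -34.4 kcal/mol; the two differ by 2.8 kcal/mol, with the difluoromethyl member the lower. Taken at ωB97M-V/def2-TZVP, the reaction energy is -38.7 kcal/mol in the hydrogen member's case and -43.3 kcal/mol in the difluoromethyl member's; the two differ by 4.6 kcal/mol, with the difluoromethyl member the lower. The difference, the difluoromethyl member's reaction energy less the hydrogen member's, is what a formal exchange would cost or give: the difluoromethyl member's reaction forwards together with the hydrogen member's backwards. On going from B3LYP-D3(BJ)/def2-SVP to ωB97M-V/def2-TZVP the reaction energy of the hydrogen member shifts by -7.1 kcal/mol, the one of the difluoromethyl member by -8.9 kcal/mol; with its sign, the difference is -2.8 kcal/mol before and -4.6 kcal/mol after the change, 1.8 kcal/mol apart. From 36 reactions of this class 38 pairs were formed and counted: signs aside, the median is 7.8 kcal/mol for a reaction energy's shift and 1.0 kcal/mol for a difference's change, and 1.9 kcal/mol bounds the change in eight pairs out of ten; ranking is possible at B3LYP-D3(BJ)/def2-SVP for 31 pairs: at ωB97M-V/def2-TZVP the ranking comes out the same in 29, opposite in none, too close to call in 2; this pair was itself counted. Looking ahead to the next pair of this class, estimate the difference at ωB97M-V/def2-TZVP by the one at B3LYP-D3(BJ)/def2-SVP; eight times out of ten the two lie within 1.9 kcal/mol; the lower member stays the lower in 29 of 31 pairs that can be ranked; for a single reaction energy the median shift is 7.8 kcal/mol, two times the difference's 1.0 kcal/mol or more; agreement between the two settings is counted; the accuracy of either level is a separate matter. Carried over unchanged, this pair's difference would be off by 1.8 kcal/mol, within the 1.9 kcal/mol allowed; at B3LYP-D3(BJ)/def2-SVP as at ωB97M-V/def2-TZVP, the lower reaction energy belongs to the difluoromethyl member.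

How often such an estimate holds was counted on some computed cases of the class; for further cases it may hold less often.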